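The step `CCC[C:4]1([C:7](=O)[N:1]=[N+:9]=[N-:8])CC1>>CCC[C:4]1([N:1]=[C:7]=O)CC1.[N:9]#[N:8]` has one bond to make and two to break: C4-N1 forms, while C4-C7 and N1-N9 break. The left-hand side is an acyl azide on a cyclopropane carbon. C4 is a member of the three-membered ring and carries a propyl chain as well as the carbonyl carbon C7. From C7 the nitrogen chain runs N1, N9, N8, with a formal positive charge on N9 and a formal negative charge on N8. The right-hand side holds two molecules, `CCCC1(N=C=O)CC1` and `N#N`, and neither of them bears a formal charge.

Each atom can be traced across the arrow. C4 keeps the ring and the propyl chain and exchanges one neighbour, C7, for N1: four carbon neighbours on the left, three carbons and a nitrogen on the right. N1 keeps C7 and exchanges N9 for C4. C7 keeps its oxygen and has three neighbours on the left, two on the right, and C7-N1 rises to a double bond, which gives the isocyanate group on C4. N9 and N8 leave as dinitrogen: N9-N8, drawn as a double bond in the azide, is a triple bond in the product. No hydrogen changes its place, and no bond of the ring or of the propyl chain stands among those that change. Five bonds change in all, and three of them end at N1, which makes that nitrogen the hub of the drawing.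

Each number in a solvent rests on single points at the gas-phase geometries, in electronic energy at B3LYP-D3(BJ)/def2-SVP, and is set against the gas phase; the barrier is counted from the minimum at the reactant end of the path; up to 0.5 kcal/mol counts as about the same. For this passage from the azide to the isocyanate and dinitrogen, the calculation gives a barrier of 39.2 kcal/mol in the gas phase. In acetonitrile the conductor-like model lowers the barrier by 2.0 kcal/mol and SMD lowers it by 1.4 kcal/mol. In toluene the conductor-like model lowers the barrier by 1.1 kcal/mol and SMD lowers it by 0.6 kcal/mol. In the conductor-like model the barrier comes out 0.9 kcal/mol lower in acetonitrile than in toluene. Charges are IAO charges. The labelled atoms are the ring carbon C4, the carbonyl carbon C7 and the azide nitrogens N1, N9 and N8; at them C4-N1 forms, C4-C7 and N1-N9 break, C7-N1 rises to a double bond, and N9-N8 becomes the triple bond of dinitrogen. At the transition state the labelled atoms bear 0.38 e less charge, signs aside, than at the reactant end of the path. In every 100 steps computed alike whose labelled atoms bear over 0.10 e less charge, signs aside, at the transition state, acetonitrile in the conductor-like model lowers the barrier in 31, raises it in 34 and leaves it about the same in 35: this step belongs to the 31 with the lower barrier; in SMD acetonitrile lowers this step's barrier. On the same geometries the more reliable ωB97M-V/def2-TZVP gives this step a gas-phase barrier of 30.7 kcal/mol.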